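I write the step down and read its bonds off the drawing: `C/[N:1]=[N+:3](\C)[N-:4]C(=O)C(F)(F)F.C1CC1[CH:7]=[CH2:2]>>C[N:1]1[N:3](C)[N:4](C(=O)C(F)(F)F)[CH2:2][C@H:7]1C1CC1`. Two bonds have to be made: N1-C7 forms and N4-C2 forms. Nothing is drawn as breaking outright. N1-N3 drops to a single bond, and C7-C2 drops to a single bond. C7 carries the cyclopropyl group. N4 carries the trifluoroacetyl group. The product holds a five-membered ring. The step drawn here, read from left to right, is a 1,3-dipolar cycloaddition of an azimine to an alkene. The transition state is endo.

One saddle point, then. Which number do I call its barrier? From which zero do I count it? Where does the step end?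

I fix my convention now. What follows is electronic energy at ωB97M-V/def2-TZVP on geometries from B3LYP-D3(BJ)/def2-SVP in the gas phase wherever nothing else is named, with each barrier counted from the separated molecules. On that footing the calculation gives a 13.0 kcal/mol barrier in electronic energy above the separated molecules at ωB97M-V/def2-TZVP//B3LYP-D3(BJ)/def2-SVP in the gas phase.

I go through the kinds of energy in turn. Zero-point energy comes next, and the computed climb is a 15.0 kcal/mol barrier in electronic energy with zero-point energy above the separated molecules at ωB97M-V/def2-TZVP//B3LYP-D3(BJ)/def2-SVP in the gas phase. The enthalpy of activation is the heat content of the transition state minus that of the starting molecules, at constant pressure. For this kind I write down a 14.1 kcal/mol barrier in enthalpy above the separated molecules at ωB97M-V/def2-TZVP//B3LYP-D3(BJ)/def2-SVP in the gas phase. Free energy is my next stop, and there I find a 29.6 kcal/mol barrier in free energy (harmonic, 1 atm) above the separated molecules at ωB97M-V/def2-TZVP//B3LYP-D3(BJ)/def2-SVP in the gas phase. Now the treatment of low modes. With it I have a 29.6 kcal/mol barrier in free energy (low modes after Grimme, 1 atm) above the separated molecules at ωB97M-V/def2-TZVP//B3LYP-D3(BJ)/def2-SVP in the gas phase. Then the standard state. I note a 27.7 kcal/mol barrier in free energy (harmonic, 1 M) above the separated molecules at ωB97M-V/def2-TZVP//B3LYP-D3(BJ)/def2-SVP in the gas phase. With both settings in place I note a 27.7 kcal/mol barrier in free energy (low modes after Grimme, 1 M) above the separated molecules at ωB97M-V/def2-TZVP//B3LYP-D3(BJ)/def2-SVP in the gas phase.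

Now I move the zero to the complex. There the calculation places an 18.1 kcal/mol barrier in electronic energy above the complex of the two partners at ωB97M-V/def2-TZVP//B3LYP-D3(BJ)/def2-SVP in the gas phase. Its free-energy counterpart is a 24.1 kcal/mol barrier in free energy (harmonic, 1 atm) above the complex of the two partners at ωB97M-V/def2-TZVP//B3LYP-D3(BJ)/def2-SVP in the gas phase. How far apart do the two zeros lie? Counted from the complex of the two partners the barrier in electronic energy at B3LYP-D3(BJ)/def2-SVP in the gas phase is 7.4 kcal/mol higher than counted from the separated molecules. One caution: in a basis of this size each partner borrows the other's basis functions once the two are close, which lowers the complex and the transition state by a few kcal/mol against the separated molecules (basis-set superposition).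

Last, I look at where the step leads. The path shows a -29.7 kcal/mol reaction energy in electronic energy between the minima at the two ends of the path at B3LYP-D3(BJ)/def2-SVP in the gas phase. It also shows a -32.2 kcal/mol reaction energy in electronic energy between the minima at the two ends of the path at ωB97M-V/def2-TZVP//B3LYP-D3(BJ)/def2-SVP in the gas phase.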